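The forecaster thought at once of a methyl group that would have to hop from one end of a three-atom chain to the other. The structures say as much. The reactant is `N/[N:3]=[N:8]/[C:9](=O)[CH3:5]` and the product is `N[N:3]([N:8]=[C:9]=O)[CH3:5]`. In the reactant the methyl carbon C5 is bonded to the acyl carbon C9, which is bonded to N8, and N8 is double-bonded to N3. In the product C5 is bonded to N3. The C5-C9 bond breaks and the C5-N3 bond forms. Between the two drawings N8-N3 drops to a single bond and C9-N8 rises to a double bond. The reacting atoms C5, C9, N8 and N3 form a ring of four atoms at the transition state.

The forecaster reasoned that a saturated carbon shifting over three atoms would find poor orbital overlap with both of its partners. It reasoned that the methyl group would have to bridge weakly or turn itself inside out, and that either choice would make the barrier a high one. The forecaster pictured some relief as well. The lone pair on N3 could attack the methyl carbon much as a nucleophile would. The amino group next to it was expected to push electron density onto that nitrogen. The acyl carbon was expected to let the methyl group go as the isocyanate unit built up. Against this, the forecaster argued that the trans arrangement at the nitrogen-nitrogen double bond would put the lone pair in an awkward place (a mistake, as that arrangement puts it on the same side as the acetyl group), so that some twisting there would add to the cost. It weighed these points against the range it thought usual for methyl shifts of this kind and guessed a value toward the bottom of that range.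

On the geometry, the forecaster reasoned that a methyl group gripped weakly inside a small ring should have two long partial bonds. Both were expected to be stretched to about the same degree beyond a normal single bond. From that even stretch the forecaster concluded that the transition state would be central.

The RGD1 data set gives the saddle point and the energies: electronic energies at B3LYP-D3/TZVP in the gas phase, each side as the set optimised it. Ours, on the set's geometries, are the bond orders (Wiberg, IAO basis) and the IAO charges, at B3LYP-D3(BJ)/def2-SVP. The set assigned the saddle point to this reaction with a trained classifier, and it reports no path followed from it at a DFT level.

The geometry of the saddle point comes first, beginning with the new bond. The optimised structure has C5-N3 measuring 2.15 Å at the transition state. The forecast of 2.10 Å for C5-N3 was 0.05 Å too short, which counts as a hit. The old bond to the acyl carbon is next, with C5-C9 measuring 2.16 Å. On this second distance, the forecast of 2.10 Å for C5-C9 was 0.06 Å too short, which counts as a hit.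

The bond orders tell how much bonding remains at these distances. The methyl carbon keeps a bond order of 0.31 for C5-C9 and has a bond order of 0.42 for C5-N3. The other two sides of the ring show a bond order of 1.54 for C9-N8 and a bond order of 1.08 for N8-N3. As shares of the whole change, C5-N3 stands at 42% of its change in bond order, and C5-C9 stands at 68% of its change in bond order. At the transition state, C5-N3 is less advanced than C5-C9. The calculation also gives a synchronicity of 0.76 at the transition state. Over both bonds, the two forming and breaking bonds have made 55% of their change in bond order on average at the transition state. The blind forecast that the transition state would be central holds: the saddle point is central.

Now the energies. The product side comes out with a reaction energy that comes to 15.3 kcal/mol. The way back from the product has a 62.5 kcal/mol reverse barrier above the product. In the forward direction the methyl shift has a barrier above the reactant that comes to 77.8 kcal/mol. The blind forecast of 75.0 kcal/mol for the barrier was 2.8 kcal/mol too low.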